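Question: for the addition of `C[C:8]([CH3:7])=[NH:5]` to `[CH2:1]=[CH:9]N=C` that gives `C=NC(C)NC(=C)C`, describe how the bonds change along the reaction path, where the transition state lies, and how high the barrier is.

The reacting atoms form a ring of six: C1, C9, N5, C8, C7 and H7. With labels the reaction is written `C=N[CH:9]=[CH2:1].C[C:8](=[NH:5])[CH3:7]>>C=N[CH:9]([NH:5][C:8](C)=[CH2:7])[CH3:1]`. In the imine `C[C:8](=[NH:5])[CH3:7]`, the nitrogen N5 is doubly bonded to C8, and C8 carries the methyl carbon C7, which holds H7. In the other partner, `C=N[CH:9]=[CH2:1]`, the methylene end C1 is doubly bonded to C9, and C9 is bonded to the nitrogen of the second imine group, which stays outside the ring.

Reading reactants against product, six bonds are involved. C7-H7 breaks. H7-C1 forms, so C1 ends as a methyl group. N5-C9 forms and links the two molecules. C9-C1 drops to a single bond, C8-N5 drops to a single bond, and C7-C8 rises to a double bond. The product is an enamine nitrogen attached to a carbon that still bears the untouched imine group.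

The structures leave three things open. Do the hydrogen transfer and the closing of the carbon-nitrogen link happen in one stage or in two? Where on the path does the transition state lie, and which of the changing bonds has come further there? How high is the barrier?

Two conventions are needed: bond orders are Wiberg bond orders in the IAO basis, and what follows is electronic energy at B3LYP-D3(BJ)/def2-SVP in the gas phase wherever nothing else is named, with each barrier counted from the complex of the two partners.

Start at the reactant end of the path and look at the hydrogen on C7 and at the two gaps that have to close. The calculation gives this situation: 3% into the stretch of the path in which the bonds change, the electronic energy at B3LYP-D3(BJ)/def2-SVP in the gas phase stands at 15.5 kcal/mol above the complex of the two partners; H7-C1 is 1.96 Å long (bond order 0.05), N5-C9 is 2.42 Å long (0.05), C7-H7 is 1.11 Å long (0.88).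

On the shape of the whole path, the calculation finds that along the path the bonds change in one stage. As for the summit, the transition state comes at 37% of the stretch of the path in which the bonds change, and judged by how far the bond changes have come, the transition state is central.

How do the three bonds compare at that summit? For the hydrogen in flight, at the transition state, C7-H7 and H7-C1 are about equally far along. For the link between the two heavy atoms, at the transition state, N5-C9 is less advanced than H7-C1.

For the height of the summit the calculation gives a barrier of 38.0 kcal/mol in electronic energy above the complex of the two partners at B3LYP-D3(BJ)/def2-SVP in the gas phase. With the second functional on the same geometries it gives a barrier of 45.9 kcal/mol in electronic energy above the complex of the two partners at ωB97M-V/def2-TZVP//B3LYP-D3(BJ)/def2-SVP in the gas phase.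

What remains is the product end, where the thing to look at is the distance between N5 and C9 and the place of H7 on its new carbon. According to the calculation, 98% into the stretch of the path in which the bonds change, the electronic energy at B3LYP-D3(BJ)/def2-SVP in the gas phase stands at 8.3 kcal/mol above the complex of the two partners; H7-C1 is 1.11 Å long (bond order 0.92), N5-C9 is 1.64 Å long (0.89), C7-H7 is 2.10 Å long (0.03).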